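Let us put the drawing on the board: `[CH2:5]=[S+:3][O-:4].c1coc(C[C:6]#[CH:9])n1>>c1coc(C[C:6]2=[CH:9][CH2:5][S:3][O:4]2)n1`. On the alkyne, C6 carries a methylene link to the oxazole ring, and C9, the terminal carbon, carries one hydrogen. On the other molecule, C5 is a methylene end bonded to S3, and S3 carries O4. As drawn, from left to right, this step is a 1,3-dipolar cycloaddition of a sulfine (a thiocarbonyl oxide) to an alkyne. Partner A is `[CH2:5]=[S+:3][O-:4]`, which bears S3, O4 and C5, and partner B is `[CH:9]#[C:6]Cc1ncco1`, which bears C6 and C9.

Now we list what has to change. Two bonds form, C5-C9 and O4-C6. C5-S3 drops to a single bond, and C9-C6 goes from triple to double. The product, `C1=C(Cc2ncco2)OSC1`, holds a five-membered ring in which sulfur and oxygen are bonded to each other. That leaves us with open questions. Where on the path does the saddle point lie? Which partner gives electrons to which? What does the step cost?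

We take the geometry to begin with. The saddle point we are after has a single imaginary frequency of 453i cm-1 and lengths of 2.13 Å for C5-C9 and 2.32 Å for O4-C6 at the transition state. For scale, the finished ring has a C5-C9 distance of 1.51 Å at the product end of the path and an O4-C6 distance of 1.36 Å.

We want bond orders next, and charges are IAO charges and bond orders are Wiberg bond orders in the IAO basis, at B3LYP-D3(BJ)/def2-SVP. In those terms the new bonds show a C5-C9 bond order of 0.38 at the transition state and an O4-C6 bond order of 0.23. The old framework at that point shows a C5-S3 bond order of 1.37 and a C9-C6 bond order of 2.50. Now we can place the saddle point on the path: the two forming bonds have made 29% of their change in bond order on average, and the saddle point is early. Does one new bond change ahead of the other? As for the sequence, along the path C5-C9 changes before O4-C6, and the path has a single stage.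

Turning to the electrons, we ask who gives. Partner B has given up 0.06 e of charge at the transition state, and partner A has taken up 0.06 e of charge at the transition state. Looking at the frontier orbitals, the gap from the HOMO of partner A to the LUMO of partner B at B3LYP-D3(BJ)/def2-SVP, 6.9 eV, is larger than the gap from the HOMO of partner B to the LUMO of partner A at B3LYP-D3(BJ)/def2-SVP, 4.6 eV.

Now we come to energies. Unless something else is named, an energy here is an electronic energy at M06-2X/def2-TZVP on geometries from B3LYP-D3(BJ)/def2-SVP in the gas phase and a barrier is counted from the separated molecules. We ask how high the step climbs. The calculation arrives at a barrier that comes to 19.7 kcal/mol in electronic energy above the separated molecules at M06-2X/def2-TZVP//B3LYP-D3(BJ)/def2-SVP in the gas phase. What does it cost to bend each partner into shape? Here the electronic distortion energy of partner A at B3LYP-D3(BJ)/def2-SVP in the gas phase, 12.0 kcal/mol, is larger than that of partner B, 8.3 kcal/mol. The 12.0 kcal/mol of electronic energy to distort partner A, the 8.3 kcal/mol of electronic energy to distort partner B and the electronic interaction energy of -10.4 kcal/mol between them add up to the barrier of 9.9 kcal/mol in electronic energy above the separated molecules at B3LYP-D3(BJ)/def2-SVP in the gas phase. Where does the step end? We land at a -55.3 kcal/mol reaction energy in electronic energy between the separate, relaxed molecules of the two sides at M06-2X/def2-TZVP//B3LYP-D3(BJ)/def2-SVP in the gas phase.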